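Exam question: for the step `c1ccc(cc1)N1CC[N:1](C[C@@H]2CC(CC)(CC)C(=O)O2)CC1.C[CH2:5][Br:2]>>C1[C@@H](C[N+:1]2([CH2:5]C)CCN(c3ccccc3)CC2)OC(C1(CC)CC)=O.[Br-:2]`, which bonds change, what does the transition state look like, and how large is the barrier?

N1-C5 forms and C5-Br2 breaks. No other bond changes between the two sides of the drawing. The substrate contains a six-membered ring with two nitrogen atoms. One of these nitrogens bears a phenyl group. The other is N1, which bears two ring carbons and a methylene group linking it to the lactone ring, so N1 is a tertiary amine nitrogen with a lone pair. The lactone ring carries two ethyl groups on the carbon next to its carbonyl group. C5 is the methylene carbon of the bromoethane, bonded to a methyl group, two hydrogens and Br2. In the product, N1 bears four carbon substituents and a formal positive charge, C5 belongs to a new ethyl group on N1, and Br2 is a bromide ion.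

The step is a substitution of halide by a tertiary amine.

How long are N1-C5 and C5-Br2 in the transition structure, and what is the angle at C5? The bromoethane contains a C5-Br2 distance of 1.95 Å at the path's start, and the ammonium centre of the product contains an N1-C5 distance of 1.52 Å in the path's last minimum. The saddle point shows lengths of 2.02 Å for N1-C5 and 2.54 Å for C5-Br2 at the saddle, and the three reacting atoms make an angle N1-C5-Br2 of 155° at the saddle.

GFN2-xTB yielded the Wiberg bond orders and the charges. What are the bond orders of the two changing bonds? The transition state carries a bond order of 0.33 for N1-C5 at the saddle and a bond order of 0.53 for C5-Br2.

Which partner gives electrons? The substrate has given up charge at the transition state, and the bromoethane has taken up charge at the saddle point.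

How high is the step? Both geometries and energies were computed with a neural network potential named OrbMol v2. For the energies, the scale is gas-phase free energy (298 K and 1 atm, Grimme's treatment of low modes), from the isolated molecules, if nothing else is said. The calculation gives this step a barrier of 38.8 kcal/mol. The path was followed from a single starting conformer. The potential was fitted to ωB97M-V/def2-TZVPD.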